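The problem as set: take the step `C/[C:9]([O:4][C@@H:6](C)O)=[N:3]/O>>C[C:9](=[O:4])[N:3](O)[CH:6](C)O`, in which a carbon substituent changes its place from oxygen to nitrogen within one molecule. The convention for the answer is this: unless something else is named, an energy here is an electronic energy at B3LYP-D3/TZVP in the gas phase, and a barrier is counted from the reactant as the data set optimised it on its own. The saddle point and the energies, at B3LYP-D3/TZVP, come from the RGD1 data set, which assigned the saddle point to this reaction with a trained classifier and reports no path followed from it at a DFT level; ours, on the data set's geometries, are the bond orders and charges, at B3LYP-D3(BJ)/def2-SVP. The data set lists this step in the opposite direction: the side told here as the reactant is the one that it lists as the product, and the barrier told here is counted from the data set's own energies of the saddle point and of that side. How high is the barrier, and where does the saddle point lie between the two sides?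

Begin with the drawn structures. In the reactant `C/[C:9](=[N:3]/O)[O:4][C@@H:6](C)O`, the carbon C9 carries a methyl group, a double bond to N3 and a single bond to O4. N3 bears a hydroxyl group. O4 is bonded to C6, and C6 carries a methyl group, a hydroxyl group and a hydrogen. In the product `C[C:9](=[O:4])[N:3](O)[CH:6](C)O`, C6 with the same three groups sits on N3, and C9 has a double bond to O4. Two bonds therefore change outright: C6-O4 breaks and C6-N3 forms. Beside them, N3-C9 drops to a single bond and C9-O4 rises to a double bond. The four reacting atoms C9, O4, C6 and N3 form a ring of four atoms at the transition state, with C6 between its old partner and its new one.

What would one say about the height of the barrier from the structures alone? The forecaster reasoned that a shift of a saturated carbon through a four-membered ring should be costly in itself. The forecaster argued that the hydroxyl group on C6 would take up positive charge as the bond to O4 stretches, and that the departing fragment would carry negative charge comfortably. It reasoned that such ion-pair character should open the ring and bring the cost down, but that charge separation in the gas phase would be penalised. For the geometry, the forecaster pictured C6 between the two heteroatoms, with the breaking bond expected to be somewhat longer than the forming one.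

Now the energies. For the climb the calculation gives a 43.0 kcal/mol barrier in electronic energy at B3LYP-D3/TZVP in the gas phase (above the reactant as the data set optimised it on its own). On the barrier: the blind forecast of 34.0 kcal/mol for the barrier in electronic energy at B3LYP-D3/TZVP in the gas phase (above the reactant as the data set optimised it on its own) came out 9.0 kcal/mol too low. Between the two sides the calculation gives a -8.3 kcal/mol reaction energy in electronic energy at B3LYP-D3/TZVP in the gas phase (between the molecules of the two sides, each as the data set optimised it on its own). The way back then has a 51.4 kcal/mol reverse barrier in electronic energy at B3LYP-D3/TZVP in the gas phase (above the product as the data set optimised it on its own).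

Next, how is C6 placed at the saddle point? The calculated geometry has lengths of 2.29 Å for C6-O4 and 2.41 Å for C6-N3 at the transition state. The guess that the breaking bond would be longer than the forming one did not hold. On the breaking bond: the forecast of 2.12 Å for C6-O4 came out 0.17 Å too short. On the forming bond: the forecast of 2.05 Å for C6-N3 came out 0.36 Å too short.

Distances say nothing directly about bonding, and for that one needs a definition: by bond order is meant the Wiberg bond order in the IAO basis, by charge the IAO charge, at B3LYP-D3(BJ)/def2-SVP on the data set's geometries. The calculation gives a C6-O4 bond order of 0.23 at the transition state and a C6-N3 bond order of 0.22. On how far each has come: C6-O4 has made 75% of its change in bond order, and C6-N3 has made 24% of its change in bond order. C6-O4 is further along than C6-N3 at the transition state. The backbone of the ring shows an N3-C9 bond order of 1.53 at the transition state and a C9-O4 bond order of 1.37.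

Is there charge on the migrating carbon and on its two partners? The calculation finds 0.27 e on C6, -0.28 e on N3 and -0.57 e on O4.

That leaves the position of the saddle point between the two sides. On the average over both bonds: the two forming and breaking bonds have made 49% of their change in bond order on average. The saddle point is central.

In short: a barrier of 43.0 kcal/mol in electronic energy at B3LYP-D3/TZVP in the gas phase (above the reactant as the data set optimised it on its own); a central transition state.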